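`Fc1cccc([N:1]=[N+:7]=[N-:8])c1.C[C:2](CC#N)=[CH2:3]`

Note to self: what "the barrier" means for one saddle point.

Start with the drawing. The azide chain runs N1, N7, N8, and N1 carries a benzene ring with a fluorine meta to the azide. On the alkene, C2 carries a methyl group and a cyanomethyl group, while C3 is a bare methylene end. The reaction as drawn: `Fc1cccc([N:1]=[N+:7]=[N-:8])c1.C[C:2](CC#N)=[CH2:3]>>C[C@:2]1(CC#N)[N:1](c2cccc(F)c2)[N:7]=[N:8][CH2:3]1`. As drawn, from left to right, this step is a 1,3-dipolar cycloaddition of an azide to an alkene.

Reading across the arrow, N1 ends up on the substituted carbon C2 and N8 on the methylene end C3. Two bonds form, N1-C2 and N8-C3. The drawn product has a ring of five atoms: N1, N7, N8, C3 and C2. C2-C3 drops to a single bond, and N1-N7 drops to a single bond as well. The formal charges on N7 and N8 are gone in the product.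

How high does the saddle point between these ends stand? Which number do I quote when someone asks for the barrier? How far apart do the values sit when the kind of energy changes, and when the method changes on the same geometry?

Here the level is ωB97M-V/def2-TZVP//B3LYP-D3(BJ)/def2-SVP in the gas phase, energies are told in electronic energy and a barrier is measured from the separated molecules, save where something else is named. On that footing the step has to clear an 18.9 kcal/mol barrier above the separated molecules, in electronic energy at ωB97M-V/def2-TZVP//B3LYP-D3(BJ)/def2-SVP in the gas phase. Including zero-point energy, the step shows a 19.9 kcal/mol barrier above the separated molecules, in electronic energy with zero-point energy at ωB97M-V/def2-TZVP//B3LYP-D3(BJ)/def2-SVP in the gas phase.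

The enthalpy of activation is the enthalpy of the transition state minus that of the separated molecules, with zero-point and thermal terms included on top of the electronic energy. For that quantity the calculation puts the step at a 19.4 kcal/mol barrier above the separated molecules, in enthalpy at ωB97M-V/def2-TZVP//B3LYP-D3(BJ)/def2-SVP in the gas phase.

Now free energy, with the harmonic treatment first: the step stands at a 33.1 kcal/mol barrier above the separated molecules, in free energy (harmonic, 1 atm) at ωB97M-V/def2-TZVP//B3LYP-D3(BJ)/def2-SVP in the gas phase. Treating the low modes after Grimme brings a 34.1 kcal/mol barrier above the separated molecules, in free energy (low modes after Grimme, 1 atm) at ωB97M-V/def2-TZVP//B3LYP-D3(BJ)/def2-SVP in the gas phase. Switching the standard state, the harmonic treatment comes to a 31.2 kcal/mol barrier above the separated molecules, in free energy (harmonic, 1 M) at ωB97M-V/def2-TZVP//B3LYP-D3(BJ)/def2-SVP in the gas phase. With both choices made, the step has a 32.2 kcal/mol barrier above the separated molecules, in free energy (low modes after Grimme, 1 M) at ωB97M-V/def2-TZVP//B3LYP-D3(BJ)/def2-SVP in the gas phase.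

What does the electronic method do to the number? Level after level on the same structures (the saddle point and the minima on both sides, from B3LYP-D3(BJ)/def2-SVP), the barrier in electronic energy above the separated molecules in the gas phase reads 12.3 kcal/mol at B3LYP-D3(BJ)/def2-SVP, 20.7 kcal/mol at B3LYP/6-31G(d), 16.6 kcal/mol at ωB97X-D/def2-SVP and 18.9 kcal/mol at ωB97M-V/def2-TZVP. Put as a shift, from B3LYP-D3(BJ)/def2-SVP to B3LYP/6-31G(d)//B3LYP-D3(BJ)/def2-SVP the barrier, counted from the separated molecules, rises by 8.4 kcal/mol; both barriers are in electronic energy in the gas phase. Likewise, from B3LYP-D3(BJ)/def2-SVP to ωB97X-D/def2-SVP//B3LYP-D3(BJ)/def2-SVP the barrier, counted from the separated molecules, rises by 4.3 kcal/mol; both barriers are in electronic energy in the gas phase.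

Four continuum treatments remain. At B3LYP-D3(BJ)/def2-SVP, in electronic energy, a conductor-like polarizable continuum model of acetonitrile in place of the gas phase raises the barrier, counted from the separated molecules, by 1.1 kcal/mol. Next, at B3LYP-D3(BJ)/def2-SVP, in electronic energy, the SMD (solvation model based on density) continuum model of acetonitrile in place of the gas phase moves the barrier, counted from the separated molecules, by 0.1 kcal/mol: the two values count as about the same. Then, at B3LYP-D3(BJ)/def2-SVP, in electronic energy, a conductor-like polarizable continuum model of toluene in place of the gas phase moves the barrier, counted from the separated molecules, by 0.7 kcal/mol: the two values count as about the same. Finally, at B3LYP-D3(BJ)/def2-SVP, in electronic energy, the SMD (solvation model based on density) continuum model of toluene in place of the gas phase moves the barrier, counted from the separated molecules, by 0.0 kcal/mol: the two values count as about the same.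

And where does the step lead? The path shows a reaction energy that comes to -15.5 kcal/mol between the minima at the two ends of the path, in electronic energy at B3LYP-D3(BJ)/def2-SVP in the gas phase. The step has a reaction energy that comes to -19.7 kcal/mol between the minima at the two ends of the path, in electronic energy at ωB97M-V/def2-TZVP//B3LYP-D3(BJ)/def2-SVP in the gas phase.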